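The forecaster could see two drawn molecules, the drawn product and the bonds that change. It could see no energy, no distance and no orbital. What stands on the page is this: partner A is `CC[C:9](C)=[N+:6]=[N-:5]`, which bears N5, N6 and C9, and partner B is `[CH:4]#[C:8]COC`, which bears C4 and C8. The labelled reaction is `CC[C:9](C)=[N+:6]=[N-:5].COC[C:8]#[CH:4]>>CC[C@@:9]1(C)[N:6]=[N:5][CH:4]=[C:8]1COC`.

What must happen can be read off the drawing. C9-C8 forms and N5-C4 forms, so a ring of five atoms closes in the product `CC[C@@:9]1(C)[N:6]=[N:5][CH:4]=[C:8]1COC`. C9 carries an ethyl and a methyl group. C8 carries the methoxymethyl arm, and C4 is the end of the alkyne that bears a hydrogen.

How high did the forecaster expect the barrier to be? The forecaster reasoned that the fully substituted carbon of one partner has to meet the substituted carbon of the other. It expected the groups on these two carbons to get in each other's way and to push the barrier upward. It also expected a price for bending two linear units out of line. The barrier should therefore come out moderate, the forecaster thought.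

Where did it expect the saddle point to lie? The forecaster reasoned that two pi bonds are traded for two sigma bonds, so that the reaction should release much energy. An early transition state was expected, with both new contacts still long.

Which lengths did it expect? The forecaster argued that the two alkyl groups should make the diazo carbon the nucleophilic end. The carbon-carbon contact should then be the shorter one, and the nitrogen-carbon contact was expected to be the longer one.

Now the geometry. The optimised saddle point has the reacting atoms in a ring of five atoms and shows C9-C8 at 2.33 Å at the transition state. On this contact, the forecast of 2.30 Å for C9-C8 was 0.03 Å too short, which counts as a hit.

The second contact comes next. The same structure has N5-C4 at 2.27 Å. The forecast of 2.45 Å for N5-C4 was 0.18 Å too long. The guess that the carbon-carbon contact would be the shorter one did not hold.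

How high is the climb? A convention comes before the value: unless something else is named, an energy here is an electronic energy at ωB97M-V/def2-TZVP on geometries from B3LYP-D3(BJ)/def2-SVP in the gas phase, and a barrier is counted from the separated molecules. The calculation finds an 11.1 kcal/mol barrier in electronic energy above the separated molecules at ωB97M-V/def2-TZVP//B3LYP-D3(BJ)/def2-SVP in the gas phase. For the height, the blind forecast of 17.0 kcal/mol for the barrier in electronic energy above the separated molecules at ωB97M-V/def2-TZVP//B3LYP-D3(BJ)/def2-SVP in the gas phase was 5.9 kcal/mol too high.

How far have the bonds come at the top? A word on the measures: the charges are IAO charges and the bond orders are of Wiberg's kind, in the IAO basis, at B3LYP-D3(BJ)/def2-SVP. In these terms, C9-C8 has covered 26% of the way to its product bond order at the transition state, and N5-C4 has covered 24% of the way to its product bond order. As to the place of the saddle point on the path, the blind forecast that the transition state would be early holds: the saddle point is early.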